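I begin where the forecaster began, with two reactants and one ring. The forecaster pictured a six-membered cyclic arrangement of the reacting atoms, a group transfer in which the diol would give up its ethyl group and a proton to the nitrogen-oxygen partner.

Let me lay the structures out for myself. The reactants are `C[CH2:6][C:5](C)(O)[OH:1]` and `[O:2]=[NH:7]`. The products are `C[CH2:6][NH:7][OH:2]` and `C[C:5](O)=[O:1]`. I read the changes off the drawings. C6-N7 forms. O2-H1 forms. C6-C5 breaks. O1-H1 breaks. C5-O1 rises to a double bond. N7-O2 drops to a single bond. That is the whole list. I commit to it and go on.

Now the barrier as the forecaster saw it. The forecaster reasoned that an unactivated carbon-carbon single bond would have to be cut. It reasoned that the ethyl carbon would have to bridge between C5 and N7 with neither bond strong. A primary alkyl carbon was expected to offer no stabilisation for the partial radical or cationic character developing on it. The second hydroxyl group on C5 was expected to help by pushing electron density toward the new carbonyl. The nitrogen-oxygen partner was thought to be a willing taker of the alkyl group. The forecaster concluded that the cost of the carbon-carbon cleavage should outweigh both helps.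

Next the proton. The forecaster judged the transfer between two oxygens to be the easiest motion of the set. H1 should then sit somewhere in the middle between the two oxygens, somewhat closer to O1 than to O2. The forecaster argued that O1 would not yet be a carbonyl oxygen.

Last the look of the transition state. The forecaster pictured the carbon-carbon bond as much stretched and expected the carbon-nitrogen bond to be still long. From this the forecaster concluded that the transition state should be called central.

That is the forecast. I turn to the calculation.

The RGD1 data set reports no path followed from this saddle point at a DFT level; it assigned the saddle point to this reaction with a trained classifier. The saddle point and the energies are the set's: electronic energies at B3LYP-D3/TZVP in the gas phase, each side as the set optimised it, each molecule on its own. Ours, at B3LYP-D3(BJ)/def2-SVP on the set's geometries, are the bond orders (Wiberg, IAO basis) and the IAO charges.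

I take the proton's two bonds before anything else. On the donor side the optimised saddle point has O1-H1 at 1.01 Å at the transition state. The forecast of 1.15 Å for O1-H1 is 0.14 Å longer than the calculated value and counts as a hit. On the acceptor side the same geometry shows O2-H1 at 1.62 Å. As for that contact, the forecast of 1.30 Å for O2-H1 is 0.32 Å shorter than the calculated value.

Now the carbon atoms. The ethyl carbon sits between its two partners, with C6-C5 at 2.28 Å and C6-N7 at 2.27 Å. The bond orders for these two are C6-C5 with a bond order of 0.36 and C6-N7 with a bond order of 0.37. I note the two bonds that only change order: C5-O1 with a bond order of 1.19 and N7-O2 with a bond order of 1.53.

How far has each bond come? For the two carbon bonds: C6-C5 has made 62% of its change in bond order, and C6-N7 has made 37% of its change in bond order. For the two bonds to H1: O1-H1 has made 19% of its change in bond order, and O2-H1 has made 18% of its change in bond order. The four forming and breaking bonds have made 34% of their change in bond order on average. On where the saddle point lies, the blind forecast that the transition state would be central does not hold: the saddle point is early.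

The energies remain. Between reactants and products the calculation finds a reaction energy of -31.1 kcal/mol. For the back reaction I have a reverse barrier above the separate products that comes to 71.4 kcal/mol. The forward climb comes out as a 40.3 kcal/mol barrier above the separate reactants. Set beside that number, the blind forecast of 38.0 kcal/mol for the barrier lies 2.3 kcal/mol under the calculated value. A second calculation, at the more reliable ωB97M-V/def2-TZVP//B3LYP-D3(BJ)/def2-SVP and with each molecule at its lowest located minimum, gives this step a forward barrier of 55.0 kcal/mol.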